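As drawn, the whole change is `c1ccc([N+:2](=[CH2:9])[O-:6])cc1.C[C:3]#[C:5]c1ccco1>>C[C:3]1=[C:5](c2ccco2)[O:6][N:2](c2ccccc2)[CH2:9]1`. In the first molecule N2 carries a phenyl ring and O6, and C9 is a plain methylene end with nothing else on it. In the second, the triple bond C3-C5 has a methyl group on C3 and a furan ring on C5. As drawn, from left to right, this step is a 1,3-dipolar cycloaddition of a nitrone to an alkyne. Two bonds form, C9-C3 and O6-C5, while C9-N2 drops to a single bond and C3-C5 drops to a double bond. The product ring holds five atoms: C3, C5, O6, N2 and C9.

The forecaster reasoned that the open methylene end at C9 would put nothing in the way. The forecaster thought the furan ring would lower the empty orbital of the alkyne slightly. The forecaster argued that the alkyne would have to bend a long way, and that this stiff triple bond should cost energy to distort. It judged that this cost would push the barrier up. For the energy of the whole step, the forecaster reasoned that two pi bonds would be traded for two new single bonds, so the step should give off energy. It expected the weak nitrogen-oxygen bond and the new ring to take some of that back.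

The setting, unless another is named: electronic energy, ωB97M-V/def2-TZVP//B3LYP-D3(BJ)/def2-SVP, the gas phase, with a barrier measured from the separated molecules. The climb comes out as a barrier that comes to 11.6 kcal/mol in electronic energy above the separated molecules at ωB97M-V/def2-TZVP//B3LYP-D3(BJ)/def2-SVP in the gas phase. The blind forecast of 16.0 kcal/mol for the barrier in electronic energy above the separated molecules at ωB97M-V/def2-TZVP//B3LYP-D3(BJ)/def2-SVP in the gas phase turned out 4.4 kcal/mol too high.

A practical chemist also asks where the count starts. Now move the zero to the complex that the two partners form. Counted that way, the step has a barrier that comes to 17.4 kcal/mol in electronic energy above the complex of the two partners at ωB97M-V/def2-TZVP//B3LYP-D3(BJ)/def2-SVP in the gas phase. The same two zeros can be compared on the method used for the geometries. Counted from the complex of the two partners the barrier in electronic energy at B3LYP-D3(BJ)/def2-SVP in the gas phase is 7.9 kcal/mol higher than counted from the separated molecules. Keep basis-set superposition in mind: with a double-zeta basis, partners that sit close use each other's basis functions, so the complex and the saddle point both come out a few kcal/mol too low relative to the separated molecules.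

Next, keep the geometries and swap the method. On the geometries optimised at B3LYP-D3(BJ)/def2-SVP, the saddle point's and those of the minima on both sides, the barrier in electronic energy above the separated molecules in the gas phase comes to 5.6 kcal/mol at B3LYP-D3(BJ)/def2-SVP, 13.0 kcal/mol at B3LYP/6-31G(d), 9.1 kcal/mol at ωB97X-D/def2-SVP and 11.6 kcal/mol at ωB97M-V/def2-TZVP. I note the shifts one at a time. Set against B3LYP-D3(BJ)/def2-SVP, B3LYP/6-31G(d)//B3LYP-D3(BJ)/def2-SVP raises the barrier, counted from the separated molecules, by 7.4 kcal/mol; both barriers are in electronic energy in the gas phase. Set against B3LYP-D3(BJ)/def2-SVP, ωB97X-D/def2-SVP//B3LYP-D3(BJ)/def2-SVP raises the barrier, counted from the separated molecules, by 3.5 kcal/mol; both barriers are in electronic energy in the gas phase.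

Last comes the surrounding medium, tried four ways. The barrier, counted from the separated molecules, rises by 1.9 kcal/mol on the way from the gas phase into a conductor-like polarizable continuum model of acetonitrile, at B3LYP-D3(BJ)/def2-SVP, in electronic energy, and the barrier, counted from the separated molecules, rises by 1.9 kcal/mol on the way from the gas phase into the SMD (solvation model based on density) continuum model of acetonitrile, at B3LYP-D3(BJ)/def2-SVP, in electronic energy. The barrier, counted from the separated molecules, rises by 1.1 kcal/mol on the way from the gas phase into a conductor-like polarizable continuum model of toluene, at B3LYP-D3(BJ)/def2-SVP, in electronic energy, and the barrier, counted from the separated molecules, rises by 1.9 kcal/mol on the way from the gas phase into the SMD (solvation model based on density) continuum model of toluene, at B3LYP-D3(BJ)/def2-SVP, in electronic energy.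

The step leads to the ring product `CC1=C(c2ccco2)ON(c2ccccc2)C1`. The path shows a reaction energy that comes to -43.4 kcal/mol in electronic energy between the minima at the two ends of the path at B3LYP-D3(BJ)/def2-SVP in the gas phase. The better basis gives a reaction energy that comes to -46.1 kcal/mol in electronic energy between the minima at the two ends of the path at ωB97M-V/def2-TZVP//B3LYP-D3(BJ)/def2-SVP in the gas phase. The calculation finds a reaction energy that comes to -52.1 kcal/mol in electronic energy between the separate, relaxed molecules of the two sides at ωB97M-V/def2-TZVP//B3LYP-D3(BJ)/def2-SVP in the gas phase. The blind forecast of -36.0 kcal/mol for the reaction energy in electronic energy between the separate, relaxed molecules of the two sides at ωB97M-V/def2-TZVP//B3LYP-D3(BJ)/def2-SVP in the gas phase turned out 16.1 kcal/mol too high.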